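Which bonds have to be made and broken in `C[C:1](C)([CH2:3]C1CC1)[N+:4](C)(C)[O-:6]>>C[C:1](C)=[CH:3]C1CC1.C[N:4](C)[OH:6]`, and what stands on each side of the arrow?

The step drawn here, read from left to right, is a Cope elimination.

Take the bonds one at a time, reading the labels from left to right across the arrow. H3-O6 forms, and it is the one new bond to hydrogen on the product side. H3-C3 breaks and C1-N4 breaks, so two bonds are gone. H3 passes from C3 to O6. C3-C1 rises to a double bond.

Now the molecules, starting on the left, where one molecule stands: `C[C:1](C)([CH2:3]C1CC1)[N+:4](C)(C)[O-:6]`, an amine oxide. N4 carries a formal positive charge and O6 a formal negative charge. N4 is bonded to O6, to C1 and to two methyl groups. C1 carries two methyl groups besides N4 and C3. C3 carries H3, one further hydrogen and a cyclopropyl group. That group is a ring of three carbon atoms.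

On the right stand two molecules. One of them, `C[C:1](C)=[CH:3]C1CC1`, is an alkene with two methyl groups on C1 and, on C3, one hydrogen and the cyclopropyl group. The other, `C[N:4](C)[OH:6]`, is dimethylhydroxylamine: N4 is neutral here, bonded to O6 and to two methyl groups, and O6 carries the former H3.

Both levels are run on one set of geometries, from B3LYP-D3(BJ)/def2-SVP; by reaction energy is meant the difference between the separate, relaxed molecules of the two sides; the energies are electronic, in the gas phase. This step's reaction energy is 1.0 kcal/mol at B3LYP-D3(BJ)/def2-SVP and -2.4 kcal/mol at B3LYP-D3(BJ)/def2-TZVP: a shift of -3.4 kcal/mol; the reaction energy's sign turns between the two levels. Among the 81 steps counted for this class, the same change of level shifts the reaction energy by -3.1 kcal/mol in the median, by -4.4 kcal/mol to -2.0 kcal/mol in eight of ten; this step, one of those counted, lies inside that span. Given a further step of the class, take 3.1 kcal/mol off its reaction energy at B3LYP-D3(BJ)/def2-SVP to estimate the one at B3LYP-D3(BJ)/def2-TZVP, usually to within 1.3 kcal/mol, that span's farthest reach from its median; that margin is on the change of level alone. Applied to this step, the rule turns 1.0 kcal/mol into -2.1 kcal/mol (less 3.1 kcal/mol), against -2.4 kcal/mol at B3LYP-D3(BJ)/def2-TZVP, 0.3 kcal/mol away, inside the margin; without the median shift the two values lie 3.4 kcal/mol apart.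

How often such an estimate holds was counted on some computed cases of the class; for further cases it may hold less often.

With the geometries unchanged, a better level, ωB97M-V/def2-TZVP, gives this step a reaction energy of +2.3 kcal/mol. In electronic energy the step is therefore uphill, not downhill.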